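`CC1(C)[C@@H](C=O)[C@H:4]2[CH:1]=[CH:2][C@@H:3]1[C:7](=O)[O:6]2>>O=[C:7]=[O:6].CC1(C)[C@@H](C=O)[CH:4]=[CH:1][CH:2]=[CH:3]1`

`CC1(C)[C@@H](Cl)[C@H:4]2[CH:1]=[CH:2][C@@H:3]1[C:7](=O)[O:6]2>>O=[C:7]=[O:6].CC1(C)[C@@H](Cl)[CH:4]=[CH:1][CH:2]=[CH:3]1`

Taken from left to right as drawn, each of the two reactions is a retro-Diels-Alder loss of carbon dioxide from the bicyclic adduct of a 2-pyrone and an alkene.

Single change between the two structures: a formyl group in the formyl member, a chlorine atom in the chloro member, on the same ring carbon. Left-hand side, each member: one molecule, a bicyclic lactone, built on a six-membered carbocycle. In the labels, C3 and C4 are the bridgeheads, C1 and C2 carry the ring double bond, C7 is the carbonyl carbon, and O6 is the ring oxygen linking C7 to C4. Right-hand side, each member: two molecules, carbon dioxide and a cyclohexadiene. Bond changes, the same for both members: C3-C7 breaks and C4-O6 breaks. C3-C2 rises to a double bond, and C1-C4 rises to a double bond, giving the two double bonds of the diene. C2-C1 drops to a single bond. O6-C7 rises to a double bond in carbon dioxide. Now the changed group. On the left-hand side its ring carbon is bonded directly to C4, next to an atom whose bonds change. On the right-hand side that carbon is again bonded to C4, now an end of the diene. On both sides, the carbon with the two methyl groups stands between it and C3.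

Only the level changes; the reaction energies stay electronic and in the gas phase; right-hand side less left-hand side, taken between the separate, relaxed molecules of the two sides: that is either member's reaction energy; lower means more negative or less positive, and a lower member is named only where the two differ by more than 1.0 kcal/mol; the four numbers rest on the structures optimised at B3LYP-D3(BJ)/def2-SVP.

At B3LYP/def2-SVP the reaction energy of the formyl member is -9.5 kcal/mol and that of the chloro member -11.3 kcal/mol: the chloro member is lower in reaction energy by 1.8 kcal/mol.

The formyl member's reaction energy at B3LYP-D3(BJ)/def2-SVP amounts to -3.1 kcal/mol, the chloro member's to -5.0 kcal/mol, so that the chloro member lies 1.9 kcal/mol lower.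

The difference, the chloro member's reaction energy less the formyl member's, is itself a reaction energy: that of a formal exchange, the chloro member's reaction run forwards and the formyl member's run backwards.

Between B3LYP/def2-SVP and B3LYP-D3(BJ)/def2-SVP the shifts in reaction energy are +6.4 kcal/mol for the formyl member, +6.3 kcal/mol for the chloro member; the difference reads -1.8 kcal/mol at B3LYP/def2-SVP and -1.9 kcal/mol at B3LYP-D3(BJ)/def2-SVP and so changes by 0.1 kcal/mol.

The count for this class covers 115 pairs built from 117 reactions: by size, reaction energies shift by 6.0 kcal/mol in the median and differences change by 0.2 kcal/mol; eight in ten differences change by no more than 0.6 kcal/mol; a lower member is named at B3LYP/def2-SVP in 59 pairs; at B3LYP-D3(BJ)/def2-SVP that member stays lower in 47, gives way in none, and the call is too close in 12; the pairs counted for the class include this pair.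

For a pair of the class that was not counted, the difference at B3LYP-D3(BJ)/def2-SVP can be put equal to the one at B3LYP/def2-SVP, a rule that is off by 0.6 kcal/mol or less eight times out of ten; the lower member stays the lower in 47 of 59 pairs that can be ranked; one reaction energy alone shifts by 6.0 kcal/mol in the median, at least double the 0.2 kcal/mol of a difference; the accuracy of either level is not what these counts test.

In this pair the difference changes by 0.1 kcal/mol, within the rule's 0.6 kcal/mol; at B3LYP/def2-SVP as at B3LYP-D3(BJ)/def2-SVP, the lower reaction energy belongs to the chloro member.

How often such an estimate holds was counted on some computed cases of the class; for further cases it may hold less often.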